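What does the change from the acetoxymethyl alkyne to the methoxycarbonyloxy alkyne do to the barrier and the transition state of its addition to a nitrile sulfide?

Both members take the same partner, `c1ccc([C:6]#[N+:9][S-:3])cc1`, in which C6 carries a phenyl group and S3 stands at the far end of the chain through N9. The first member's reaction as drawn is `c1ccc([C:6]#[N+:9][S-:3])cc1.CC(=O)OCC[C:4]#[CH:7]>>CC(=O)OCC[c:4]1[s:3][n:9][c:6](-c2ccccc2)[cH:7]1`, and the second member's alkyne is `COC(=O)OC[C:4]#[CH:7]`. Two bonds form, C6-C7 and S3-C4. The product holds a five-membered ring. C7 bears only hydrogen in both alkynes, and each chain starts with a methylene carbon on C4. In the acetoxymethyl member a second methylene carbon comes next, and then the ester oxygen. In the methoxycarbonyloxy member the carbonate oxygen stands on the first methylene carbon itself. The change sits on the carbon next to C4 and beyond it.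

The forecaster reasoned that the ester oxygen of the acetoxymethyl member lay too remote to pull on the alkyne. It reasoned that the carbonate oxygen would withdraw electrons from the alkyne through a single saturated carbon. The forecaster expected that an alkyne poorer in electrons would take up the sulfur lone pair more readily and ease the forming S3-C4 bond. The forecaster judged the effect small because the group would act through saturated carbon. It expected the methoxycarbonyloxy member to have the lower barrier, and it expected a small gap between the two barriers.

The level is ωB97M-V/def2-TZVP//B3LYP-D3(BJ)/def2-SVP in the gas phase, the energies are given in electronic energy and a barrier is counted from the separated molecules, unless something else is named. The blind forecast that the methoxycarbonyloxy member would have the lower barrier holds: the barrier in electronic energy above the separated molecules at ωB97M-V/def2-TZVP//B3LYP-D3(BJ)/def2-SVP in the gas phase for the acetoxymethyl member, 11.2 kcal/mol, is higher than that for the methoxycarbonyloxy member, 8.8 kcal/mol. The barrier in electronic energy above the separated molecules at ωB97M-V/def2-TZVP//B3LYP-D3(BJ)/def2-SVP in the gas phase of the methoxycarbonyloxy member lies 2.4 kcal/mol below that of the acetoxymethyl member. For the size of the gap, the blind forecast of 1.2 kcal/mol for the gap by which the methoxycarbonyloxy member would lie below the other, both barriers taken in electronic energy above the separated molecules at ωB97M-V/def2-TZVP//B3LYP-D3(BJ)/def2-SVP in the gas phase, came out 1.2 kcal/mol too small, which counts as a hit. A second pair of barriers stands beside these: the barrier in electronic energy above the separated molecules at B3LYP-D3(BJ)/def2-SVP in the gas phase for the acetoxymethyl member, 5.4 kcal/mol, and that for the methoxycarbonyloxy member, 4.8 kcal/mol, are about the same.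

The step ends in the ring drawn above, and the reaction energy in electronic energy between the separate, relaxed molecules of the two sides at ωB97M-V/def2-TZVP//B3LYP-D3(BJ)/def2-SVP in the gas phase for the methoxycarbonyloxy member, -88.7 kcal/mol, is lower than that for the acetoxymethyl member, -86.5 kcal/mol.

Now the transition states. The transition state is early in both members. The substituent stands on C4. The next bond to ask about is S3-C4. The acetoxymethyl member shows 2.18 Å for C6-C7 and 2.82 Å for S3-C4 at the transition state of the acetoxymethyl member. The methoxycarbonyloxy member shows 2.26 Å for C6-C7 and 2.79 Å for S3-C4 at the transition state of the methoxycarbonyloxy member. Bond orders are Wiberg bond orders in the IAO basis, at B3LYP-D3(BJ)/def2-SVP. The two members are about the same in the S3-C4 distance, the mean share of their change in bond order that the two forming bonds have made and the synchronicity, all at the transition state.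

The other forming bond joins C6 to the carbon that bears hydrogen. C6-C7 at the transition state of the acetoxymethyl member, 2.18 Å, is shorter than that bond at the transition state of the methoxycarbonyloxy member, 2.26 Å.

Does the C6-C7 distance at the transition state go along with the barrier here?

In this pair the lower barrier in electronic energy above the separated molecules at ωB97M-V/def2-TZVP//B3LYP-D3(BJ)/def2-SVP in the gas phase goes with the longer C6-C7 distance at the transition state.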